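`[CH:9]#[N+:3][S-:1].C[C:4](C)=[CH:5]c1ncco1>>C[C:4]1(C)[CH:9]=[N:3][S:1][C@@H:5]1c1ncco1`

`N#CC[C:9]#[N+:3][S-:1].C[C:4](C)=[CH:5]c1ncco1>>C[C:4]1(C)[C:9](CC#N)=[N:3][S:1][C@@H:5]1c1ncco1`

The pair shown is made of two reactions of a single class: from left to right as drawn, a 1,3-dipolar cycloaddition of a nitrile sulfide to an alkene each time.

Both reactions use the same alkene on the left-hand side: C4 carries two methyl groups and is double-bonded to C5, and C5 carries an oxazole ring, attached at the ring carbon between oxygen and nitrogen. The other left-hand partner is in both cases a nitrile sulfide, a chain of C9, N3 and S1, with C9 triple-bonded to N3, a formal plus charge on N3 and a formal minus charge on S1. The right-hand side of each reaction is one molecule with no formal charges, built around a five-membered ring of C4, C9, N3, S1 and C5. Two bonds are new there: C9-C4 forms between the carbon end of the nitrile sulfide and the alkene carbon with the two methyl groups, and S1-C5 forms between the sulfur end and the alkene carbon with the oxazole ring. No bond is gone outright. C4-C5 drops to a single bond, and C9-N3 drops to a double bond.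

The one group that changes is the group on C9. In the hydrogen member, that group is a hydrogen atom on both sides. In the cyanomethyl member, it is a methylene carrying a cyano group. Either group sits directly on an atom whose bonds change: on the left on the chain end C9, on the right on the ring carbon C9, between C4 and N3. The cyano group stands one carbon away from C9.

The structures of reactants and products were optimised once, in the gas phase, and both media use them; for both members the reaction energy is taken between the separate, relaxed molecules of the two sides, right-hand side less left-hand side; what is compared throughout is the electronic reaction energy at B3LYP-D3(BJ)/def2-SVP; lower means more negative or less positive, and a lower member is named only where the two differ by more than 1.0 kcal/mol. The hydrogen member's reaction energy in the gas phase amounts to -38.7 kcal/mol, the cyanomethyl member's to -43.9 kcal/mol: the cyanomethyl member is lower in reaction energy by 5.2 kcal/mol. The reaction energies in a conductor-like polarizable continuum model of acetonitrile are -37.2 kcal/mol (the hydrogen member) and -40.6 kcal/mol (the cyanomethyl member); the two differ by 3.4 kcal/mol, with the cyanomethyl member the lower. The difference, the cyanomethyl member's reaction energy less the hydrogen member's, is what a formal exchange would cost or give: the cyanomethyl member's reaction forwards together with the hydrogen member's backwards. As the medium changes, the hydrogen member's reaction energy shifts by +1.5 kcal/mol, the cyanomethyl member's by +3.3 kcal/mol; that takes the difference from -5.2 kcal/mol to -3.4 kcal/mol: a change of 1.8 kcal/mol. The count for this class covers 1,131 pairs built from 621 reactions: 0.8 kcal/mol is the median size of a difference's change, 2.7 kcal/mol that of a reaction energy's shift; in eight pairs out of ten the change is 1.6 kcal/mol or less; ranking is possible in the gas phase for 879 pairs: in the conductor-like model of acetonitrile the ranking comes out the same in 811, opposite in 2, too close to call in 66; that count includes this pair. In the case of one more pair from this class, the difference in the gas phase serves as the estimate in the conductor-like model of acetonitrile, to within 1.6 kcal/mol eight times out of ten; of the 879 ranked pairs the ranking survives in 811; single reaction energies are shifted at least twice as much, 2.7 kcal/mol against 0.8 kcal/mol in the median; the accuracy of the continuum model is not what these counts test. The rule, applied to this pair, misses by 1.8 kcal/mol, outside the 1.6 kcal/mol allowed; the cyanomethyl member stays the lower member, in the gas phase and in the conductor-like model of acetonitrile.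

How often such an estimate holds was counted on some computed cases of the class; for further cases it may hold less often.

On the same geometries the more reliable ωB97M-V/def2-TZVP gives gas-phase reaction energies of -48.2 kcal/mol for the hydrogen member and -54.2 kcal/mol for the cyanomethyl member.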